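A: Take `COc1ccc([C:6]2=[C:8](Cl)[C:7](=[O:5])[C:2](=[O:3])[O:9]2)cc1>>COc1ccc([C:6]([C:8](Cl)=[C:7]=[O:5])=[O:9])cc1.[C-:2]#[O+:3]`: O9-C2 and C2-C7 have to break, and the drawing has no new bond to make between atoms that were apart.

B: Where do those two bonds sit in the reactant?

A: Both belong to C2, the ring carbon that bears O3 as a carbonyl oxygen. The ring has five atoms: O9, C2, C7, C8 and C6. O9 links C2 to C6, and C7 links C2 to C8.

B: What stands on the other ring atoms?

A: C7 carries O5 as a second carbonyl oxygen, C8 carries the chlorine, and C6 carries the para-methoxyphenyl group. C6 and C8 share the ring double bond.

B: Once both bonds at C2 are gone, what leaves?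

A: C2 departs with O3 alone, and that pair is carbon monoxide, `[C-]#[O+]`. The ring is then an open chain with O9 at one end and C7 at the other.

B: Each of those ends has lost its link to C2. What do the remaining bonds do?

A: O9 keeps only C6, and O9-C6 rises to a double bond, a ketone carbonyl on the aryl ring. C7 keeps C8 and O5, and C7-C8 rises to a double bond. C8-C6, the ring double bond of the reactant, drops to a single bond.

B: And the organic product as drawn?

A: It is the ketene `COc1ccc([C:6](=[O:9])[C:8](Cl)=[C:7]=[O:5])cc1`: C8 holds the chlorine, C6 and C7, and C7 holds O5. One molecule goes in and two come out.

B: How high is the saddle point between the ring and the two fragments?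

A: No structure was relaxed in a solvent: each number there rests on single points at the gas-phase geometries and is set against the gas phase; energies are electronic, at B3LYP-D3(BJ)/def2-SVP, the barrier counted from the minimum at the reactant end of the path; 0.5 kcal/mol or less counts as about the same.

A: For this loss of C2 and O3 from the ring, the calculation finds a barrier of 36.6 kcal/mol in the gas phase.

B: In the conductor-like model acetonitrile raises the barrier by 3.4 kcal/mol and toluene raises it by 1.8 kcal/mol.

A: In SMD acetonitrile raises the barrier by 4.6 kcal/mol and toluene raises it by 2.9 kcal/mol.

B: Between the conductor-like model and SMD the barrier differs most for acetonitrile: by 1.2 kcal/mol, SMD's being the higher.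

A: Charges are IAO charges.

B: The labelled atoms are the ring atoms C6, C8, C7, C2 and O9 of the reactant as drawn, with the carbonyl oxygens O3 and O5; at them O9-C2 and C2-C7 break, O9-C6 and C7-C8 rise to double bonds, C8-C6 drops to a single bond and C2-O3 rises to a triple bond.

A: At the transition state the labelled atoms bear about as much charge, signs aside, as at the reactant end of the path.

A: Take 100 steps computed alike whose labelled atoms bear about as much charge, signs aside, at the transition state: acetonitrile in the conductor-like model lowers the barrier in 46 of them, leaves it about the same in 36 and raises it in 18; this step is among the 18 with the higher barrier; in SMD acetonitrile raises this step's barrier.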